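`O=[C:4]=[CH:6]F.c1ccc(CC[CH:3]=[O:9])cc1>>O=[C:4]1[C@H:6](F)[C@@H:3](CCc2ccccc2)[O:9]1`

`O=[C:4]=[CH:6]Cl.c1ccc(CC[CH:3]=[O:9])cc1>>O=[C:4]1[C@H:6](Cl)[C@@H:3](CCc2ccccc2)[O:9]1`

One class holds both reactions shown: taken from left to right as drawn, either one is a [2+2] cycloaddition of a ketene with a carbonyl compound to a beta-lactone.

The one change from the fluoro member to the chloro member is the halogen: fluorine in the fluoro member, chlorine in the chloro member. On the left-hand side of each reaction stand two molecules. One is the ketene, where C6 carries that halogen and a hydrogen and is double-bonded to C4, and C4 is double-bonded to its own oxygen. The other is the same aldehyde in both members: C3 is double-bonded to O9 and carries a two-carbon chain that ends in a phenyl ring. On the right-hand side stands one molecule, with a four-membered ring of three carbons and one oxygen. Two bonds form in both members: C6-C3 and C4-O9. The double bonds C6-C4 and C3-O9 are gone as such: each drops to a single bond. Going round the ring, the atoms run C4, C6, C3, O9 and back to C4. The halogen stands directly on an atom whose bonds change, on both sides: on C6 of the ketene at the left, and on C6 of the ring at the right, where C6 lies between C4 and C3.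

The reaction energies compared are electronic ones, for the gas phase; both reaction energies are defined alike: the difference between the separate, relaxed molecules of the two sides, with the left-hand side subtracted; lower means more negative or less positive, and a lower member is named only where the two differ by more than 1.0 kcal/mol; at neither level is a structure relaxed again: reactants and products stand as optimised at B3LYP-D3(BJ)/def2-SVP.

The fluoro member has a reaction energy of -39.1 kcal/mol at B3LYP/def2-SVP, the chloro member one of -31.1 kcal/mol; the fluoro member's reaction energy is the lower of the two, by 8.0 kcal/mol.

Taken at B3LYP-D3(BJ)/def2-SVP, the reaction energy is -45.5 kcal/mol in the fluoro member's case and -39.3 kcal/mol in the chloro member's, so that the fluoro member lies 6.2 kcal/mol lower.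

The difference, the chloro member's reaction energy less the fluoro member's, is what a formal exchange would cost or give: the chloro member's reaction forwards together with the fluoro member's backwards.

The step from B3LYP/def2-SVP to B3LYP-D3(BJ)/def2-SVP changes the reaction energy of the fluoro member by -6.4 kcal/mol and that of the chloro member by -8.2 kcal/mol; the difference reads +8.0 kcal/mol at B3LYP/def2-SVP and +6.2 kcal/mol at B3LYP-D3(BJ)/def2-SVP and so changes by 1.8 kcal/mol.

In this class, where 461 pairs of 357 reactions are counted, the median shift of a reaction energy is 5.4 kcal/mol in size, the median change of a difference 0.9 kcal/mol; eight in ten differences change by 1.5 kcal/mol or less; a lower member can be named at B3LYP/def2-SVP in 396 pairs: at B3LYP-D3(BJ)/def2-SVP the same member is lower in 379, the other in none, and the call is too close in 17; that count includes this pair.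

For one more pair from the class, carry the difference at B3LYP/def2-SVP over unchanged; eight times out of ten the difference at B3LYP-D3(BJ)/def2-SVP lies within 1.5 kcal/mol of that; the lower member stays the lower in 379 of 396 pairs that can be ranked; the 0.9 kcal/mol of a difference compares with 5.4 kcal/mol for a reaction energy on its own: at least double; agreement between the two settings is counted; the accuracy of either level is a separate matter.

This pair: a change of 1.8 kcal/mol in the difference, outside the 1.5 kcal/mol that covers eight pairs in ten; and the fluoro member keeps the lower reaction energy from B3LYP/def2-SVP to B3LYP-D3(BJ)/def2-SVP.

How often such an estimate holds was counted on some computed cases of the class; for further cases it may hold less often.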